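How high is the barrier of this step, and how far does that figure depend on the way the energy is calculated?

Start with the groups on the reacting atoms, which you can read straight off `CC(C)(C)[CH:8]=[N+:5]=[N-:7].C[C:4]#[C:9]Br>>CC(C)(C)[C@@H:8]1[N:5]=[N:7][C:9](Br)=[C:4]1C`. On the left stands the diazo compound `CC(C)(C)[CH:8]=[N+:5]=[N-:7]`. Its carbon, C8, bears a tert-butyl group and one hydrogen, and a double bond joins it to N5. N5 carries the formal positive charge, and another double bond joins it to the end nitrogen, N7, which carries the formal negative charge. Beside it stands the alkyne `C[C:4]#[C:9]Br`. Its triple bond links C4, which bears a methyl group, to C9, which bears a bromine atom. The step drawn here, read from left to right, is a 1,3-dipolar cycloaddition of a diazo compound to an alkyne.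

Now follow the atoms across the arrow. Two bonds form: C8-C4 joins the carbon of the diazo compound to the methyl-bearing alkyne carbon, and N7-C9 joins the end nitrogen to the bromine-bearing alkyne carbon. C8-N5 drops to a single bond, and C4-C9 drops to a double bond. N5-N7 is drawn as a double bond on both sides of the arrow. What is new in the product `C[C:4]1=[C:9](Br)[N:7]=[N:5][C@H:8]1C(C)(C)C` is a five-membered ring that holds both nitrogens and the three carbons C8, C4 and C9, and the formal charges are gone. C8 is now a stereocentre, drawn with one configuration, and the methyl group and the bromine atom sit on the two carbons of the ring's carbon-carbon double bond.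

Counted from the separated molecules: electronic energies, gas phase, geometries from B3LYP-D3(BJ)/def2-SVP throughout. This step's barrier reads 13.5 kcal/mol at B3LYP-D3(BJ)/def2-SVP and 15.4 kcal/mol at B3LYP-D3(BJ)/def2-TZVP, a move by +1.9 kcal/mol. That move has a median of +2.8 kcal/mol in its class (226 steps computed alike) and runs from +1.8 kcal/mol to +4.6 kcal/mol in eight of ten: this step lies inside that span. The barrier at B3LYP-D3(BJ)/def2-SVP with the class's median added came within 1.8 kcal/mol of the barrier at B3LYP-D3(BJ)/def2-TZVP in eight of ten or more of these steps: allow for as much on a next step of the class. For this step too the sum came within the allowance: 16.3 kcal/mol, 0.9 kcal/mol from its barrier at B3LYP-D3(BJ)/def2-TZVP.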